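Start with what is drawn. In `Fc1ccccc1[C:5]#[N+:1][O-:7]` the carbon C5 carries an aryl ring with a fluorine next to the point of attachment, and it is joined through N1 to the terminal oxygen O7, which bears the formal negative charge. In `C[C:2](F)=[CH2:3]` the carbon C2 carries a methyl group and a fluorine, while C3 is a plain methylene end.

Which bonds must change? C5-C2 forms and O7-C3 forms, and the product `C[C@@:2]1(F)[C:5](c2ccccc2F)=[N:1][O:7][CH2:3]1` holds a ring of five atoms. C2-C3 drops to a single bond, and C5-N1 drops to a double bond. C2 ends up with four substituents other than hydrogen, next to C5.

How high would one place the climb from the structures alone? The forecaster reasoned that the aryl group on C5 stabilizes the dipole and should push the barrier up somewhat. It thought the fluorine on the aryl ring was too remote to count. The forecaster judged additions of this kind to simple alkenes to be facile, so an easy climb was expected.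

What would one expect for the reaction energy? The forecaster reasoned that two pi bonds are traded for two sigma bonds in an unstrained ring, and it expected a strong release of energy.

An energy now needs a convention: energies are given in electronic energy at ωB97M-V/def2-TZVP//B3LYP-D3(BJ)/def2-SVP in the gas phase, unless something else is named, and a barrier is counted from the separated molecules. For the saddle point the calculation finds a barrier of 18.7 kcal/mol in electronic energy above the separated molecules at ωB97M-V/def2-TZVP//B3LYP-D3(BJ)/def2-SVP in the gas phase. On the height of the climb, the blind forecast of 13.0 kcal/mol for the barrier in electronic energy above the separated molecules at ωB97M-V/def2-TZVP//B3LYP-D3(BJ)/def2-SVP in the gas phase was 5.7 kcal/mol too low.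

Between the two sides lies a reaction energy of -45.4 kcal/mol in electronic energy between the separate, relaxed molecules of the two sides at ωB97M-V/def2-TZVP//B3LYP-D3(BJ)/def2-SVP in the gas phase. The blind forecast of -42.0 kcal/mol for the reaction energy in electronic energy between the separate, relaxed molecules of the two sides at ωB97M-V/def2-TZVP//B3LYP-D3(BJ)/def2-SVP in the gas phase was 3.4 kcal/mol too high.

What does the same saddle point give in other kinds of energy? With the zero-point term, going from electronic energy to electronic energy with zero-point energy at B3LYP-D3(BJ)/def2-SVP in the gas phase moves the barrier, counted from the separated molecules, by 0.7 kcal/mol, which counts as about the same.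

The enthalpy of activation is the difference in enthalpy between the transition state and the starting molecules, that is, the electronic energy with zero-point and thermal terms included. Here going from electronic energy to enthalpy at B3LYP-D3(BJ)/def2-SVP in the gas phase moves the barrier, counted from the separated molecules, by 0.2 kcal/mol, which counts as about the same.

Next comes the free energy: going from electronic energy to free energy (harmonic, 1 atm) at B3LYP-D3(BJ)/def2-SVP in the gas phase raises the barrier, counted from the separated molecules, by 13.7 kcal/mol. The result is a barrier of 32.4 kcal/mol in free energy (harmonic, 1 atm) above the separated molecules at ωB97M-V/def2-TZVP//B3LYP-D3(BJ)/def2-SVP in the gas phase.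

What of the treatment of the low modes? It leads to a barrier of 32.9 kcal/mol in free energy (low modes after Grimme, 1 atm) above the separated molecules at ωB97M-V/def2-TZVP//B3LYP-D3(BJ)/def2-SVP in the gas phase.

The standard state remains, and with it the same saddle point has a barrier of 31.0 kcal/mol in free energy (low modes after Grimme, 1 M) above the separated molecules at ωB97M-V/def2-TZVP//B3LYP-D3(BJ)/def2-SVP in the gas phase.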